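`[BH3-:3][NH3+:1].C1COC([C:7](C2CC2)=[O:9])O1>>[BH2:3][NH2:1].C1COC([C@@H:7](C2CC2)[OH:9])O1`

`[BH3-:3][NH3+:1].Fc1ccc([C:7](C2CC2)=[O:9])cc1>>[BH2:3][NH2:1].Fc1ccc([C@H:7](C2CC2)[OH:9])cc1`

Taken from left to right as drawn, each of the two reactions is a transfer of two hydrogens from an amine borane to a carbonyl group.

The 1,3-dioxolan-2-yl member and the 4-fluorophenyl member share their reacting atoms and labels. On the left-hand side of each stands the amine borane, with H3 on B3 and H1 on N1, beside a ketone whose carbonyl carbon C7 carries a cyclopropyl ring and is double-bonded to O9. On the right-hand side of each stand a boron-nitrogen compound, in which B3 remains bonded to N1, and a secondary alcohol. The right-hand side has two bonds that the left-hand side has not, H3-C7 and H1-O9. The bonds B3-H3 and H1-N1 are gone. C7-O9 drops to a single bond. One group is changed from one member to the other: the group on C7. In the 1,3-dioxolan-2-yl member it is a five-membered ring of three carbons and two oxygens, bonded to C7 through the ring carbon between the two oxygens. In the 4-fluorophenyl member it is a benzene ring bonded to C7 through one ring carbon, with fluorine on the ring carbon para to that one. On both sides of both reactions this group sits directly on C7, an atom whose bonds change; the two ring oxygens and the fluorine lie further off.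

A reaction energy is, for both members, the difference between the separate, relaxed molecules of the two sides, left-hand side subtracted from right-hand side; a difference of 1.0 kcal/mol or less is too close to call; above that, the lower reaction energy is the more negative or less positive one; what is compared throughout is the reaction energy at B3LYP-D3(BJ)/def2-SVP in the gas phase; the structures of reactants and products were optimised once, at B3LYP-D3(BJ)/def2-SVP, and their harmonic frequencies come from that level too; each free energy is that of ideal gases at 1 atm and 298.15 K. The reaction energies in electronic energy are -21.4 kcal/mol (the 1,3-dioxolan-2-yl member) and -12.7 kcal/mol (the 4-fluorophenyl member); the 1,3-dioxolan-2-yl member's reaction energy is the lower of the two, by 8.7 kcal/mol. In free energy, -19.4 kcal/mol is computed as the reaction energy of the 1,3-dioxolan-2-yl member, -11.4 kcal/mol as that of the 4-fluorophenyl member: the 1,3-dioxolan-2-yl member is lower in reaction energy by 8.0 kcal/mol. The difference, the 4-fluorophenyl member's reaction energy less the 1,3-dioxolan-2-yl member's, is itself a reaction energy: that of a formal exchange, the 4-fluorophenyl member's reaction run forwards and the 1,3-dioxolan-2-yl member's run backwards. The shifts from electronic energy to free energy are +2.0 kcal/mol (the 1,3-dioxolan-2-yl member) and +1.3 kcal/mol (the 4-fluorophenyl member); the difference reads +8.7 kcal/mol in electronic energy and +8.0 kcal/mol in free energy and so changes by 0.7 kcal/mol. The count for this class covers 275 pairs built from 255 reactions: the median sizes are 2.0 kcal/mol for the shift of a reaction energy and 0.4 kcal/mol for the change of a difference; in eight pairs out of ten the change stays at 0.8 kcal/mol or less; for the 200 pairs that can be ranked in electronic energy, the ranking in free energy is the same in 186, reversed in none and too close to call in 14; this pair was itself counted for the class. For one more pair from the class, the difference in free energy can be put equal to the one in electronic energy, a rule that is off by 0.8 kcal/mol or less eight times out of ten; the lower member stays the lower in 186 of 200 pairs that can be ranked; for a single reaction energy the median shift is 2.0 kcal/mol: at least twice a difference's 0.4 kcal/mol; what is measured is the change of the kind of energy, not the error of the harmonic treatment. In this pair the difference changes by 0.7 kcal/mol, within the rule's 0.8 kcal/mol; and the 1,3-dioxolan-2-yl member keeps the lower reaction energy from electronic energy to free energy.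

How often such an estimate holds was counted on some computed cases of the class; for further cases it may hold less often.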